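How does the path of `FC(F)[C:5]1=[C:2](Cl)[C@@H:8]2CC[C@H:6]1[C:3]2=[O:4]>>[O+:4]#[C-:3].FC(F)[C:5]1=[CH:6]CC[CH:8]=[C:2]1Cl` run, and where along it does the energy peak?

Good question, and the place to begin is the drawing itself. On the left, C3 is a carbonyl carbon: it carries O4 and is bonded to two ring carbons, C8 and C6. Each of those two carries one hydrogen, and they are linked to each other through a chain of two methylene groups. C8 is also bonded to C2, which bears the chlorine. C6 is also bonded to C5, which bears the difluoromethyl group. C2 and C5 are joined by a double bond, so three bridges connect C8 and C6: C3 alone, the pair C2 and C5, and the two methylene groups.

Now read across the arrow. On the right stand carbon monoxide, `[C-:3]#[O+:4]`, and the diene `FC(F)[C:5]1=[CH:6]CC[CH:8]=[C:2]1Cl`. The chlorine is still on C2, and the difluoromethyl group is still on C5. C3 and O4 have left the ring, so C8-C3 breaks and C6-C3 breaks. C3-O4 rises to a triple bond. C8-C2 rises to a double bond, C5-C6 rises to a double bond, and C2-C5 drops to a single bond.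

As drawn, from left to right, this step is a cheletropic loss of carbon monoxide from a cyclic ketone to a diene.

All of that comes from the drawing. It leaves two matters open. Where along the path does the transition state lie? And do C8-C3 and C6-C3 change together or one after the other?

Two conventions hold from here on. Energies are given in electronic energy at B3LYP-D3(BJ)/def2-SVP in the gas phase, unless something else is named, and a barrier is counted from the minimum at the reactant end of the path. The bond orders are of Wiberg's kind, in the IAO basis.

Start with C3 and its two bonds into the ring, and look at their lengths and bond orders. At 2% of the stretch of the path in which the bonds change the electronic energy at B3LYP-D3(BJ)/def2-SVP in the gas phase is 10.0 kcal/mol above the minimum at the reactant end of the path, with C8-C3 at 1.65 Å (bond order 0.83), C6-C3 at 1.59 Å (0.88).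

Now go to the top of the climb: where along the path does it lie? The transition state comes at 50% of the stretch of the path in which the bonds change. Judged by how far the bond changes have come, the transition state is central. The path runs in one stage. For the climb to that point the calculation finds a barrier in electronic energy above the minimum at the reactant end of the path at B3LYP-D3(BJ)/def2-SVP in the gas phase that comes to 35.1 kcal/mol. Right beside that comes a barrier in electronic energy above the minimum at the reactant end of the path at ωB97M-V/def2-TZVP//B3LYP-D3(BJ)/def2-SVP in the gas phase that comes to 38.1 kcal/mol.

Next, set the two breaking bonds side by side. C8-C3 and C6-C3 are about equally far along at the transition state. Taken one bond at a time, C8-C3 is half changed at 43% of the stretch of the path in which the bonds change, and C6-C3 is half changed at 47% of that stretch.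

Then look again at C3 and its two neighbours, C8 and C6, on the product side of the transition state. At 77% of the stretch of the path in which the bonds change the electronic energy at B3LYP-D3(BJ)/def2-SVP in the gas phase is 28.0 kcal/mol above the minimum at the reactant end of the path, with C8-C3 at 2.43 Å (bond order 0.13), C6-C3 at 2.37 Å (0.14). At 77% of that stretch the path is not yet at its end: the energy there lies 20.6 kcal/mol above the minimum at the product end of the path. The step has a reaction energy in electronic energy between the minima at the two ends of the path at B3LYP-D3(BJ)/def2-SVP in the gas phase that comes to 7.4 kcal/mol.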